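All the forecaster could see were the structures on the two sides of the step and the bonds that change; it saw no number of the calculation. The step as drawn runs `C[C:6]1=[C:7](c2ccccc2)[C@@H:10]2[O:11][C:4](=O)[C@@:8]1(F)[CH:3]=[CH:2]2>>O=[C:4]=[O:11].C[c:6]1[c:8](F)[cH:3][cH:2][cH:10][c:7]1-c1ccccc1`.

The step drawn here, read from left to right, is a retro-Diels-Alder loss of carbon dioxide from the bicyclic adduct of a 2-pyrone and an alkyne.

What can be read off the drawing? The reactant holds a six-membered carbon ring spanned by a two-atom bridge. The ring runs through C2, C3, C8, C6, C7 and C10, and the bridge of C4 and O11 joins C8 to C10. C6 carries the methyl group, C7 the phenyl group and C8 the fluorine. C6-C7 and C2-C3 are drawn double. Two bonds break, C8-C4 and C10-O11. The bridge leaves as carbon dioxide, and the ring carbons stay behind as a benzene ring.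

What should the transition state look like? The forecaster reasoned that a benzene ring plus carbon dioxide would lie so much lower in energy than the bicycle that the transition state should sit early on the path. It expected both bridge bonds to be stretched but still short of separation. It guessed a length for each of C8-C4 and C10-O11.

How high should the barrier be? The forecaster expected a step of this sort to need thermal activation, and it thought the methyl, phenyl and fluorine groups would matter little to the height. It guessed one figure for the barrier.

What does the energy of the step come to? Barriers are counted from the reactant at its lowest located minimum; unless something else is named they are given in electronic energy, in the gas phase, at B3LYP-D3(BJ)/def2-TZVP//B3LYP-D3(BJ)/def2-SVP. For the step as a whole the calculation gives a reaction energy of -52.3 kcal/mol in electronic energy between the separate, relaxed molecules of the two sides at B3LYP-D3(BJ)/def2-TZVP//B3LYP-D3(BJ)/def2-SVP in the gas phase. For the climb to the transition state it finds a barrier in electronic energy above the reactant at its lowest located minimum at B3LYP-D3(BJ)/def2-TZVP//B3LYP-D3(BJ)/def2-SVP in the gas phase that comes to 13.0 kcal/mol. The blind forecast of 27.0 kcal/mol for the barrier in electronic energy above the reactant at its lowest located minimum at B3LYP-D3(BJ)/def2-TZVP//B3LYP-D3(BJ)/def2-SVP in the gas phase came out 14.0 kcal/mol too high.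

How far does the carbon-carbon bridge bond stretch? The path opens with C8-C4 measuring 1.56 Å at the reactant end of the path and arrives at C8-C4 measuring 1.75 Å at the transition state. The forecast of 2.25 Å for C8-C4 came out 0.50 Å too long.

And the carbon-oxygen bridge bond? Here the path shows C10-O11 measuring 1.47 Å at the reactant end of the path, then C10-O11 measuring 1.92 Å at the transition state. The forecast of 2.10 Å for C10-O11 came out 0.18 Å too long.

How much of each bond is left at the saddle point? By bond order is meant the Wiberg bond order in the IAO basis, by charge the IAO charge, at B3LYP-D3(BJ)/def2-SVP. The two breaking bonds stand as C8-C4 with a bond order of 0.62 at the transition state and C10-O11 with a bond order of 0.46. Among the ring bonds drawn double in the reactant stand C3-C2 with a bond order of 1.72 and C6-C7 with a bond order of 1.61.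

How far have the breaking bonds come? C8-C4 has covered 28% of the way to its product bond order, and C10-O11 has covered 49% of the way to its product bond order. At the transition state, C10-O11 is further along than C8-C4. On average the two breaking bonds stand at 38% of their change in bond order at the transition state, and the calculation gives a synchronicity of 0.74 at the transition state.

Where on the path, then, does the transition state stand? Along the path the bonds change in one stage. The blind forecast that the transition state would be early holds: this is an early transition state. With the geometries unchanged, a better level, ωB97M-V/def2-TZVP, gives this step a barrier of 19.1 kcal/mol and a reaction energy of -43.7 kcal/mol.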